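`O=[CH:3][N:1]1C[CH:2](O)C1`

Two bonds are at issue in this step: N1-H2 forms and C2-H2 breaks. H2 travels across the four-membered ring of the reactant, from the carbon opposite the nitrogen to the nitrogen itself, and the reacting atoms close a ring of four atoms at the transition state. N1 carries the formyl carbon C3 throughout. As drawn, the product bears a positive formal charge on N1 and a negative formal charge on C2.

The case compares two reactants. The hydroxy member is `O=CN1CC(O)C1`, reacting as `O=[CH:3][N:1]1C[CH:2](O)C1>>O=[CH:3][NH+:1]1C[C-:2](O)C1`. The hydrogen member is `O=CN1CCC1`, reacting as `O=[CH:3][N:1]1C[CH2:2]C1>>O=[CH:3][NH+:1]1C[CH-:2]C1`. The one change is the group on C2, an atom that gives up a bond in the step and takes the negative formal charge of the product. The group thus sits directly on a reacting atom. What does the exchange do to the barrier? How far have the two bonds come at each transition state? Which charges on the reacting atoms differ between the members, and where does each path end?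

On conventions, what follows is electronic energy at ωB97M-V/def2-TZVP on geometries from B3LYP-D3(BJ)/def2-SVP in the gas phase wherever nothing else is named, with each barrier counted from the minimum at the reactant end of the path. At this level of theory, from the hydrogen member to the hydroxy member the barrier goes down by 3.6 kcal/mol, from 93.8 kcal/mol to 90.2 kcal/mol.

The transition states are taken next, and here by bond order is meant the Wiberg bond order in the IAO basis, by charge the IAO charge, at B3LYP-D3(BJ)/def2-SVP. The varied group stands on C2. C2-H2 is the bond to ask about at the outset, and N1-H2 comes next. For the hydroxy member the calculation gives that C2-H2 has covered 76% of the way to its product bond order at the transition state of the hydroxy member, and that N1-H2 has covered 71% of the way to its product bond order. For the hydrogen member it gives that C2-H2 has covered 77% of the way to its product bond order at the transition state of the hydrogen member, and that N1-H2 has covered 73% of the way to its product bond order. Set side by side at this level, the two members are about the same in the share of its change in bond order that N1-H2 has made, the share of its change in bond order that C2-H2 has made, the charge on H2 and the charge on N1, all at the transition state. As to position along the path, the calculation finds that the transition state is late in both members.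

The remaining reacting atom is C2 itself. According to the calculation, the charge on C2 at the transition state of the hydrogen member, -0.46 e, is more negative than that at the transition state of the hydroxy member, -0.13 e.

The end of the path is the other quantity available for both members. At this level of theory, the reaction energy in electronic energy between the minima at the two ends of the path at ωB97M-V/def2-TZVP//B3LYP-D3(BJ)/def2-SVP in the gas phase for the hydroxy member, 86.3 kcal/mol, is lower than that for the hydrogen member, 90.3 kcal/mol.

What comes with the lower barrier in this pair? In this pair the lower barrier at ωB97M-V/def2-TZVP goes with the more positive charge on C2 at the transition state. Now the reaction energies. In this pair the lower barrier goes with the lower reaction energy between the minima at the two ends of the path.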